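On seeing `c1(c[n:6]cc(Oc2cncnc2)n1)NC(=O)c1cc(ccn1)Br.c1(ccc(cc1)F)[CH2:2][Br:8]>>c1c(ccc([CH2:2][n+:6]2cc(Oc3cncnc3)nc(NC(c3cc(ccn3)Br)=O)c2)c1)F.[Br-:8]`, the forecaster thought of two neutral molecules having to become a cation and an anion. As drawn, the step is a halide displacement at carbon by the ring nitrogen of a pyridine-type ring.

Look at the partners as drawn. N6 sits in a six-membered ring that holds a second ring nitrogen. That ring carries an amide nitrogen on one carbon and an ether oxygen on another. The amide carbonyl is joined to a pyridine ring bearing bromine, and the ether oxygen is joined to a ring with two nitrogens. In the fluorobenzyl bromide, C2 is a methylene carbon bonded to the fluorinated ring and to Br8. Two bonds change: N6-C2 forms and C2-Br8 breaks.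

The forecaster reasoned that only the partners themselves would stabilise the separated charge. It expected a strongly polar, late transition state. The forecaster judged N6 to be a poor nucleophile. Its lone pair should be held more tightly than in a simple pyridine. The aryloxy and acylamino groups were expected to draw electron density away from N6. That weakness should raise the barrier and push the transition state later. The forecaster thought the benzylic carbon would help in return. The neighbouring ring should share the cationic character developing at C2. The forecaster concluded that this would leave the carbon-bromine bond well stretched and the forming bond fairly long. Attraction between the large substrate and the benzyl bromide was expected to trim the barrier somewhat. The forecaster weighed these attractions against the cost of separating charge and the weak nucleophile. It then guessed one figure for the barrier and one length for each changing bond.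

OrbMol v2 (a neural network potential) yielded the structures and energies. Gas-phase electronic energy is meant, counted from the separated molecules, except where stated.

For the step as drawn, the calculation shows a 27.6 kcal/mol barrier. The blind forecast of 24.0 kcal/mol for the barrier lay 3.6 kcal/mol too low. The path was followed from a single starting conformer.

Next comes the structure at the top of that climb. GFN2-xTB gave the Wiberg bond orders and the charges. Between the two partners, the substrate has given up charge at the saddle point, and the fluorobenzyl bromide has taken up charge at the transition state. The three reacting atoms make an angle N6-C2-Br8 of 163° at the transition state.

Take the forming bond. The computed structure shows a bond order of 0.44 for N6-C2 at the saddle and an N6-C2 distance of 1.89 Å at the saddle. The forecast of 2.02 Å for N6-C2 ended up 0.13 Å too long. Beside that stands an N6-C2 distance of 1.49 Å at the product end of the path.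

Now the bond to bromine. The reactant has a C2-Br8 length of 1.97 Å in the path's first minimum. Next comes a bond order of 0.34 for C2-Br8 at the saddle, with C2-Br8 of length 2.64 Å at the saddle. The forecast of 2.50 Å for C2-Br8 proved 0.14 Å too short. The potential imitates ωB97M-V/def2-TZVPD.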